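Both reactions share one skeleton. In `CC[S+:8]([CH2:9][CH3:2])[CH-:3]CC(C)C>>[CH2:2]=[CH2:9].CC[S:8][CH2:3]CC(C)C` the sulfur S8 is drawn with a positive charge, and it bears two ethyl groups and the carbon C3, which is drawn with a negative charge. C3 also bears the isobutyl group. In the other member, `CC[S+:8]([CH-:3]c1cccnc1)[CH2:9][CH3:2]`, the same carbon bears a 3-pyridyl group, joined to C3 through a ring carbon. The varied group stands on an atom that gains a bond, and next to S8.

As drawn, H2-C3 forms, H2-C2 breaks and C9-S8 breaks. C2-C9 rises to a double bond, ethylene departs and a neutral sulfide remains.

What should a change on C3 do to the barrier? The forecaster reasoned that the barrier depends mostly on how basic the carbanion at C3 is. It expected the 3-pyridyl ring to draw charge away from C3 and leave a stabilized, weaker base. Pulling that charge back onto the forming bond should cost energy at the transition state. The isobutyl ylide should be a strongly basic carbanion with only a saturated branch on C3. The forecaster expected the isobutyl member to have the lower barrier by a clear gap.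

Unless the sentence names something else, read every energy as electronic energy at ωB97M-V/def2-TZVP on geometries from B3LYP-D3(BJ)/def2-SVP in the gas phase and every barrier as measured from the reactant at its lowest located minimum. On the ranking of the pair, the blind forecast that the isobutyl member would have the lower barrier holds: the barrier in electronic energy above the reactant at its lowest located minimum at ωB97M-V/def2-TZVP//B3LYP-D3(BJ)/def2-SVP in the gas phase for the isobutyl member, 20.3 kcal/mol, is lower than that for the 3-pyridyl member, 23.4 kcal/mol. The blind forecast of 6.0 kcal/mol for the gap by which the isobutyl member would lie below the other, both barriers taken in electronic energy above the reactant at its lowest located minimum at ωB97M-V/def2-TZVP//B3LYP-D3(BJ)/def2-SVP in the gas phase, came out 2.9 kcal/mol too large. In the calculation, the barrier in electronic energy above the reactant at its lowest located minimum at ωB97M-V/def2-TZVP//B3LYP-D3(BJ)/def2-SVP in the gas phase of the 3-pyridyl member lies 3.1 kcal/mol above that of the isobutyl member.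

What differs at the transition state? By bond order is meant the Wiberg bond order in the IAO basis, by charge the IAO charge, at B3LYP-D3(BJ)/def2-SVP. The transition state is early in both members. The varied group stands on C3. The next bond to ask about is H2-C3. H2-C3 at the transition state of the 3-pyridyl member, 1.62 Å, is shorter than that bond at the transition state of the isobutyl member, 1.69 Å.

Then to H2-C2, the bond that breaks at C2. The two members are about the same in the H2-C2 distance, the charge on H2 and the charge on C2, all at the transition state.

The sulfur side comes next, where C9-S8 breaks. C9-S8 at the transition state of the isobutyl member, 2.36 Å, is shorter than that bond at the transition state of the 3-pyridyl member, 2.45 Å.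

How do the bonds of each member stand to one another? At the transition state of the isobutyl member, H2-C3 is less advanced than C9-S8, and H2-C2 and H2-C3 are about equally far along at the transition state of the isobutyl member. C9-S8 is further along than H2-C3 at the transition state of the 3-pyridyl member, and at the transition state of the 3-pyridyl member, H2-C2 and H2-C3 are about equally far along.

What charges sit on the atoms along the chain from C3 through S8 to C9? The charge on C3 at the transition state of the 3-pyridyl member, -0.41 e, is more positive than that at the transition state of the isobutyl member, -0.46 e. The charge on S8 at the transition state of the isobutyl member, 0.43 e, is more positive than that at the transition state of the 3-pyridyl member, 0.38 e. The charge on C9 at the transition state of the isobutyl member, -0.34 e, is more negative than that at the transition state of the 3-pyridyl member, -0.31 e.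

Where does the step end? The reaction energy in electronic energy between the separate, relaxed molecules of the two sides at ωB97M-V/def2-TZVP//B3LYP-D3(BJ)/def2-SVP in the gas phase for the 3-pyridyl member, -19.8 kcal/mol, is higher than that for the isobutyl member, -25.9 kcal/mol.

One further comparison of the barriers remains. The barrier in electronic energy above the reactant at its lowest located minimum at B3LYP-D3(BJ)/def2-SVP in the gas phase for the 3-pyridyl member, 13.9 kcal/mol, is higher than that for the isobutyl member, 10.9 kcal/mol.

Does the H2-C3 distance at the transition state go along with the barrier here?

In this pair the lower barrier in electronic energy above the reactant at its lowest located minimum at ωB97M-V/def2-TZVP//B3LYP-D3(BJ)/def2-SVP in the gas phase goes with the longer H2-C3 distance at the transition state.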